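How far along its path does the saddle point of `FC=[C:3]=[O:2].CC(C)[C:8](C)=[C:1]=O>>CC(C)[C@@:8]1(C)/[C:3](=C/F)[O:2][C:1]1=O` lie, and how does that look beside other steps of this sort?

Start with the bonds that have to be made: C8-C3 and C1-O2. Two bonds form here, and they join the two molecules at two separate pairs of atoms. Two other bonds change as well: C8-C1 drops to a single bond, and C3-O2 drops to a single bond. Neither of those two comes apart, and each of those pairs of atoms stays joined in the product.

Now let us see what carries those labels. One molecule, `[O:2]=[C:3]=CF`, is a ketene: C3 is its central carbon, O2 is its oxygen, and C3 is also double-bonded to a carbon that bears a fluorine and a hydrogen. The other molecule, `C[C:8](=[C:1]=O)C(C)C`, is a ketene as well: C1 is its central carbon, with an oxygen of its own, and C8 is its outer carbon. The product, `CC(C)[C@]1(C)C(=O)O/C1=C\F`, contains a four-membered ring. As drawn, from left to right, this step is a [2+2] cycloaddition of two ketenes to a 4-alkylidene beta-lactone (the diketene type).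

Walk round that ring as drawn: from C8 to C3, from C3 to O2, from O2 to C1, and from C1 back to C8. Each molecule gives one of its double bonds to the ring: C3-O2 from the fluorinated ketene, C8-C1 from the other one.

Next, look at what each reacting atom bears. C8 carries a methyl group and an isopropyl group. In the product it is also bonded to C3 and C1, which gives it four different groups, and it is drawn as a stereocentre. C3 keeps its double bond to the carbon with the fluorine, and that carbon stands outside the ring in the product. The fluorine therefore sits one atom away from C3. C1 keeps the double bond to its own oxygen and becomes the carbonyl carbon of the lactone, bonded to C8 and O2. O2 ends up as the ring oxygen between C3 and C1.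

A bond's progress is the share made of its change in Wiberg bond order from end to end of the path; the energies, electronic, in the gas phase, at B3LYP-D3(BJ)/def2-SVP, count from the complex of the two partners. 12.2 kcal/mol up to the saddle point, -36.8 kcal/mol from end to end of the path. The saddle point has C8-C3 at 1.64 Å (bond order 0.74) and C1-O2 at 2.46 Å (bond order 0.13). There the two forming bonds have come 44% of their way on the mean; in its class, 251 steps computed alike, the median is 33% and eight of ten lie between 26% and 44%: this step lies at the upper edge of that span, within a point of its end. Cut in two at their median reaction energy, -30.8 kcal/mol, these steps part so: the more downhill half has its saddle points at a median of 28%, the other half at 39%: in this class the bonds have come less far at the saddle points of the more downhill steps; this step is of the more downhill half. Three classes, computed alike and ordered by their median reaction energies, each with that median and, behind it, the median of how far the bonds have come at its saddle points: a 1,3-dipolar cycloaddition of an azide to an alkyne, 145 steps: -66.6 kcal/mol, 22%; this step's class, 251 steps: -30.8 kcal/mol, 33%; a [2+2] cycloreversion of a beta-lactam to an alkene and an isocyanate, 34 steps: +13.8 kcal/mol, 66%. Over the steps of this step's class the bond in C8-C3's place is the further along at the saddle point in 97 of every 100, the one in C1-O2's place in 0; in 3 the two are level or no call can be made; in this step C8-C3 is the further along. In this step's class the bonds have come within 11 points of the class's median in eight of ten or more of the steps: so much to allow for on a next step of the class; less far the more downhill that next step is.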